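`C/[N:9]=[N+:7](\C)[N-:3]C(=O)C(F)F.C[C:5]#[CH:6]`

At the reactant end of the path two separate structures stand side by side, and neither N9 nor N3 has any bond to the alkyne. The step is drawn as `C/[N:9]=[N+:7](\C)[N-:3]C(=O)C(F)F.C[C:5]#[CH:6]>>C[N:9]1[N:7](C)[N:3](C(=O)C(F)F)[CH:6]=[C:5]1C`. The step drawn here, read from left to right, is a 1,3-dipolar cycloaddition of an azimine to an alkyne.

In the left-hand molecule a chain of three nitrogen atoms runs from N9 through N7 to N3. N9 carries a methyl group and is joined to N7 by a double bond. N7 carries the other methyl group and the formal positive charge. N3 carries the formal negative charge and a difluoroacetyl group. In the alkyne, C5 bears a methyl group and C6 a hydrogen atom, and a triple bond joins the two carbons.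

On the right of the arrow, the three nitrogen atoms and the two alkyne carbons make up a ring of five atoms. N9-C5 and N3-C6 are the two new bonds, and N9-N7 drops to a single bond. C5 and C6 are now joined by a double bond, and the formal charges of the left-hand molecule are gone from the drawing. Each nitrogen atom keeps its substituent in the ring, and C5 and C6 keep theirs. The drawing pairs the methyl-bearing carbon C5 with the methyl-bearing N9, and the hydrogen-bearing C6 with the acylated N3. It gives the two ends of the step and nothing of the path between them.

From here on, barriers are counted from the complex of the two partners; unless something else is named they are given in electronic energy, in the gas phase, at B3LYP-D3(BJ)/def2-SVP. Bond orders are Wiberg bond orders in the IAO basis. The atoms to look at on the climb are N9 and C5, and N3 and C6. At 24% of the stretch of the path in which the bonds change the electronic energy at B3LYP-D3(BJ)/def2-SVP in the gas phase is 11.1 kcal/mol above the complex of the two partners, with N9-C5 at 2.37 Å (bond order 0.16), N3-C6 at 2.31 Å (0.16).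

Where on this stretch does the transition state lie? The transition state lies at 41% of the stretch of the path in which the bonds change, and judged by how far the bond changes have come, the transition state is early.

How high is that transition state? The computed profile has a 13.7 kcal/mol barrier in electronic energy above the complex of the two partners at B3LYP-D3(BJ)/def2-SVP in the gas phase, alongside a 17.6 kcal/mol barrier in electronic energy above the complex of the two partners at ωB97M-V/def2-TZVP//B3LYP-D3(BJ)/def2-SVP in the gas phase.

Do N9-C5 and N3-C6 change one after the other, or as a pair? Along the path N3-C6 and N9-C5 change together, and N3-C6 and N9-C5 are about equally far along at the transition state. The path has a single stage.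

N9-C5 and N3-C6 are again the bonds to look at on the far side of the transition state. At 76% of the stretch of the path in which the bonds change the electronic energy at B3LYP-D3(BJ)/def2-SVP in the gas phase is 10.2 kcal/mol below the complex of the two partners, with N9-C5 at 1.75 Å (bond order 0.82), N3-C6 at 1.72 Å (0.79). The point at 76% of that stretch is not the path's end: its energy stands 43.4 kcal/mol above the minimum at the product end of the path. The calculation gives a reaction energy of -53.6 kcal/mol in electronic energy between the minima at the two ends of the path at B3LYP-D3(BJ)/def2-SVP in the gas phase.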